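`C/[N:6]=[CH:4]/[CH:5]=[CH:3]\[O:2][Si:8](C)(C)C1CC1>>C[N:6](/[CH:4]=[CH:5]\[CH:3]=[O:2])[Si:8](C)(C)C1CC1`

`C/[N:6]=[CH:4]/[CH:5]=[CH:3]\[O:2][Si:8](C)(C)C(F)F>>C[N:6](/[CH:4]=[CH:5]\[CH:3]=[O:2])[Si:8](C)(C)C(F)F`

Read from left to right, both reactions drawn here are of one class: each is a 1,5-shift of a silyl group from oxygen to nitrogen.

One change separates the two drawings: the group on Si8, a cyclopropyl ring in the cyclopropyl member and a carbon bearing two fluorines and a hydrogen in the difluoromethyl member. Everything else is shared, so one pass covers both. Each reactant is an open chain of five heavy atoms, running O2, C3, C5, C4, N6, with a hydrogen on each of the three carbons. C3 and C5 share a double bond, and so do C4 and N6. N6 carries a methyl group. O2 carries the silyl group: Si8 with two methyl groups plus the varied group. In both reactions N6-Si8 forms and O2-Si8 breaks, which puts the silyl group on the nitrogen at the opposite end of the chain. In the chain itself, C4-C5 rises to a double bond, C3-O2 rises to a double bond, N6-C4 drops to a single bond and C5-C3 drops to a single bond. The varied group sits directly on Si8, the atom that gains one bond and loses one; its own bond to Si8 is drawn alike on both sides. Each product is an open-chain aldehyde with C3 as the carbonyl carbon, and N6 bears the methyl and silyl groups.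

Both members' barriers are counted from the reactant at its lowest located minimum; all barriers here are electronic energies in the gas phase; the energies at both levels rest on the geometries optimised at B3LYP-D3(BJ)/def2-SVP; which barrier is the lower is said only for gaps over 1.0 kcal/mol.

At M06-2X/def2-TZVP, the cyclopropyl member has a barrier of 14.0 kcal/mol and the difluoromethyl member one of 7.4 kcal/mol, a gap of 6.6 kcal/mol with the difluoromethyl member as the lower.

At ωB97M-V/def2-TZVP the calculation gives 13.0 kcal/mol for the cyclopropyl member and 7.0 kcal/mol for the difluoromethyl member; the gap is 6.0 kcal/mol, and the lower barrier is the difluoromethyl member's.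

From M06-2X/def2-TZVP to ωB97M-V/def2-TZVP the cyclopropyl member's barrier moves by -1.0 kcal/mol and the difluoromethyl member's by -0.4 kcal/mol; the difluoromethyl member's barrier less the cyclopropyl member's makes a gap of -6.6 kcal/mol before the change and of -6.0 kcal/mol after, a move of 0.6 kcal/mol.

Over 72 counted pairs, made of 62 reactions of this class, the sizes of the moves have these medians: 1.3 kcal/mol for a barrier, 0.4 kcal/mol for a gap; for eight of ten gaps the move is 0.7 kcal/mol or less; the order that is called at M06-2X/def2-TZVP, in 51 pairs, stands at ωB97M-V/def2-TZVP in 50, is turned round in none and is too close to call in 1; the count takes in this pair too.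

When a further pair of the class is taken up, carry the gap over from M06-2X/def2-TZVP to ωB97M-V/def2-TZVP unchanged and allow 0.7 kcal/mol, which covers eight cases of ten; a barrier by itself moves by 1.3 kcal/mol in the median, at least twice as far as a gap (0.4 kcal/mol); what is counted is what the change of level does to a pair's gap, not the error of either level.

Worked on this pair: a move of 0.6 kcal/mol, within the allowance of 0.7 kcal/mol; the pair's order holds: the difluoromethyl member has the lower barrier at M06-2X/def2-TZVP and at ωB97M-V/def2-TZVP.

How often such an estimate holds was counted on some computed cases of the class; for further cases it may hold less often.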